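On seeing `N[C:8]1=[C:5](O)C[NH:6][C:1](=O)N1` beside `N[C:8]1([C:5]2(O)C[NH:6]2)N[C:1]1=O`, the forecaster thought of what the six-membered ring would have to give up. The forecaster reasoned that the conjugation of N6 with the carbonyl group would be given up. It reasoned that the conjugation of the amino and hydroxy groups across the double bond would go as well, and that two three-membered rings would be a poor return. The forecaster expected a saddle point that would look like the product. The forecaster argued that three bonds would have to reorganise at once, so the barrier should be very high. In the forecaster's view the bond from N6 to the carbonyl carbon should be well stretched at the saddle point. The new bond from N6 was expected to be largely made there.

What can be read off the drawn structures without any calculation? In the reactant, N6 is bonded to the carbonyl carbon C1, and C5 and C8 share a double bond. In the product, N6-C1 is broken, N6-C5 forms and closes a three-membered ring, and C1-C8 forms and closes a second three-membered ring. C5-C8 drops to a single bond. The four reacting atoms make a ring of four at the saddle point.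

What has to be known next is the geometry there. The calculation gives 1.54 Å for C1-C8 and 2.01 Å for N6-C5 and 1.70 Å for N6-C1 at the transition state. A length alone says nothing about a bond's share of its change, and a scale is needed for that: the charges are IAO charges and the bond orders are of Wiberg's kind, in the IAO basis, at B3LYP-D3(BJ)/def2-SVP on the data set's geometries. On that scale the calculation gives a bond order of 0.78 for C1-C8 at the transition state and a bond order of 1.02 for C5-C8. On how far each bond has come: C1-C8 has made 86% of its change in bond order, N6-C5 has made 46% of its change in bond order, and N6-C1 has made 48% of its change in bond order. Across the three, the three forming and breaking bonds have made 60% of their change in bond order on average. Where does the charge sit among the reacting atoms? The calculation puts a charge of 0.43 e on C1 and a charge of -0.36 e on N6.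

How high is the saddle point, and what kind of energy is meant? Here energies are given in electronic energy at B3LYP-D3/TZVP in the gas phase, unless something else is named, and a barrier is counted from the reactant as the data set optimised it on its own. The energies are the RGD1 data set's own, at B3LYP-D3/TZVP; the set assigned the saddle point to this reaction with a trained classifier and reports no path followed from it at a DFT level; bond orders and charges are ours, at B3LYP-D3(BJ)/def2-SVP on the data set's geometries. The calculation gives a 113.1 kcal/mol barrier in electronic energy at B3LYP-D3/TZVP in the gas phase (above the reactant as the data set optimised it on its own). For the two sides set against each other it gives a reaction energy of 65.7 kcal/mol in electronic energy at B3LYP-D3/TZVP in the gas phase (between the molecules of the two sides, each as the data set optimised it on its own). For the back reaction it gives a 47.4 kcal/mol reverse barrier in electronic energy at B3LYP-D3/TZVP in the gas phase (above the product as the data set optimised it on its own).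

Now the guesses, one at a time. On the height: the blind forecast of 75.0 kcal/mol for the barrier in electronic energy at B3LYP-D3/TZVP in the gas phase (above the reactant as the data set optimised it on its own) came out 38.1 kcal/mol too low. On the look of the saddle point: the blind forecast that the transition state would be late does not hold: the saddle point is central. On the new bond from N6: the blind forecast of 1.85 Å for N6-C5 at the transition state came out 0.16 Å too short. On the bond that N6 gives up: the forecast of 2.05 Å for N6-C1 came out 0.35 Å too long.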